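The question is how the step `[H]/N=[C:8](N)\[C:1](C)=[C:2](\C)[CH:9]=O>>C[C:2]#[C:1]C.[H]/N=[C:8](/N)[CH:9]=O` runs from the reactant end of its path to the product end, and in which sequence its bonds change.

The answer starts from the reactant, `[H]/N=[C:8](N)\[C:1](C)=[C:2](\C)[CH:9]=O`. Its centre is the carbon-carbon double bond between C1 and C2, and each of these two atoms carries a methyl group. The third group on C1 is C8, a carbon that bears an amino group and a doubly bonded nitrogen with its hydrogen. The third group on C2 is C9, the carbon of a formyl group, with one hydrogen and a doubly bonded oxygen. C8 and C9 thus sit on neighbouring atoms of the double bond, and they are linked only through C1 and C2.

The two products are `C[C:2]#[C:1]C` and `[H]/N=[C:8](/N)[CH:9]=O`. In the first, C1 and C2 are joined by a triple bond and each still carries its methyl group. In the second, C8 and C9 are bonded directly to one another, and each keeps its own groups. Reading the two sides against each other gives the changes: C8-C9 forms, C8-C1 breaks, C2-C9 breaks, and C1-C2 goes from the double bond drawn on the left to the triple bond drawn on the right. One bond forms and two break. At the transition state the reacting atoms form a ring of four atoms.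

This leaves several questions open. Where on the path does the transition state lie, and how high is it? Do C8-C1 and C2-C9 change together or one after the other? In how many stages does the path run?

To follow the path, two conventions are needed. Throughout, the level is B3LYP-D3(BJ)/def2-SVP in the gas phase and the energies are given in electronic energy, unless something else is named; a barrier is counted from the minimum at the reactant end of the path. Further, the bond orders are of Wiberg's kind, in the IAO basis and the charges are IAO charges.

Three distances in the ring of C8, C1, C2 and C9 are the ones to watch, along with the energy. 25% into the stretch of the path in which the bonds change, the electronic energy at B3LYP-D3(BJ)/def2-SVP in the gas phase stands at 47.3 kcal/mol above the minimum at the reactant end of the path; C8-C9 is 2.20 Å long (bond order 0.09), C8-C1 is 1.76 Å long (0.81), C2-C9 is 1.50 Å long (0.94).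

The next thing to settle is the position of the saddle point. The transition state comes at 55% of the stretch of the path in which the bonds change, and judged by how far the bond changes have come, the transition state is central. Its height is a barrier of 87.6 kcal/mol in electronic energy above the minimum at the reactant end of the path at B3LYP-D3(BJ)/def2-SVP in the gas phase. Beside it stands a barrier of 87.6 kcal/mol in electronic energy above the minimum at the reactant end of the path at ωB97M-V/def2-TZVP//B3LYP-D3(BJ)/def2-SVP in the gas phase.

The two breaking bonds are now to be compared. Along the path C8-C1 changes before C2-C9. In terms of progress, C8-C1 reaches half of its change at 45% of the stretch of the path in which the bonds change, and C2-C9 reaches half of its change at 67% of that stretch. C8-C1 is further along than C2-C9 at the transition state. As for the number of stages, the path runs in one stage.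

The same three distances are to be read once more, this time past the transition state. 99% into the stretch of the path in which the bonds change, the electronic energy at B3LYP-D3(BJ)/def2-SVP in the gas phase stands at 46.4 kcal/mol above the minimum at the reactant end of the path; C8-C9 is 1.54 Å long (bond order 0.93), C8-C1 is 2.60 Å long (0.02), C2-C9 is 2.26 Å long (0.12). At 99% of that stretch the path is not yet at its end: the energy there lies 16.3 kcal/mol above the minimum at the product end of the path. The step has a reaction energy of 30.1 kcal/mol in electronic energy between the minima at the two ends of the path at B3LYP-D3(BJ)/def2-SVP in the gas phase.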